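How does this open chain turn into a ring, `C/[C:4](O)=[C:3](O)\[C:7](N)=[C:2](/C)O>>C[C:4]1(O)[C:3](O)=[C:7](N)[C:2]1(C)O`, and what does the change cost?

Good question, and the drawing answers the first part of it. Look at the two ends of the chain. C4 carries a methyl group and a hydroxyl group, and C2 carries a methyl group and a hydroxyl group as well. Now take the two inner carbons. C3 bears one hydroxyl group and C7 bears one amino group. The chain is drawn with two double bonds, one between C3 and C4 and one between C7 and C2, and a single bond links C3 to C7. On the right of the arrow, C4 and C2 are bonded to each other, so a ring of four carbons closes: C4, C3, C7, C2. Every group stays on the carbon that held it, and no atom leaves or arrives.

Read as bond changes, that gives a short list. C4-C2 forms. C3-C4 drops to a single bond. C3-C7 rises to a double bond. C7-C2 drops to a single bond. The one double bond drawn in the ring stands between C3 and C7, with the hydroxyl group and the amino group on it. In the ring, C4 and C2 each hold a methyl group, a hydroxyl group and two ring carbons.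

Before any number, hear how a blind forecast ran. The forecaster reasoned that this would be a thermal ring closure of a diene. It expected one pericyclic transition state and no intermediate on the way, and it thought that bond making and the twisting of the ends would run as one continuous motion. The forecaster reasoned that a new bond between two heavily substituted carbons in a small ring would make the product less stable than the open diene. The step should therefore be uphill. The forecaster thought that the lone pairs of the hydroxyl group and the amino group beside the surviving double bond would soften the cost. It argued that donor groups at the ends should ease the twisting. The barrier should stay high for such a closure, yet somewhat below what an unsubstituted diene would need. The forecaster reasoned that an uphill step would need the new bond substantially made before the ring was stable. It concluded that the transition state should resemble the product and be late.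

Now to the calculation and its terms: energies are given in electronic energy at B3LYP-D3(BJ)/def2-SVP in the gas phase, unless something else is named, and a barrier is counted from the minimum at the reactant end of the path. The charges are IAO charges and the bond orders are of Wiberg's kind, in the IAO basis.

The thing to watch along the path is the gap between the two ends of the chain. Begin on the climb and read the distance between C4 and C2. At 25% of the stretch of the path in which the bonds change the electronic energy at B3LYP-D3(BJ)/def2-SVP in the gas phase is 26.9 kcal/mol above the minimum at the reactant end of the path, with C4-C2 at 2.55 Å (bond order 0.15).

Now the top of the path. Where does the transition state lie? The transition state lies at 56% of the stretch of the path in which the bonds change. And how far has the new bond come, measured along the same stretch? C4-C2 is half changed at 60% of that stretch.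

How high is the top? The calculation gives a barrier in electronic energy above the minimum at the reactant end of the path at B3LYP-D3(BJ)/def2-SVP in the gas phase that comes to 35.6 kcal/mol. Beside that figure stands a barrier in electronic energy above the minimum at the reactant end of the path at ωB97M-V/def2-TZVP//B3LYP-D3(BJ)/def2-SVP in the gas phase that comes to 36.1 kcal/mol. For the height, the blind forecast of 39.0 kcal/mol for the barrier in electronic energy above the minimum at the reactant end of the path at B3LYP-D3(BJ)/def2-SVP in the gas phase came out 3.4 kcal/mol too high. The blind forecast that the transition state would be late does not hold: judged by how far the bond changes have come, the transition state is central. The forecast that the path would run in one stage holds: the path runs in one stage.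

Past the top, return to the same two carbons. At 99% of the stretch of the path in which the bonds change the electronic energy at B3LYP-D3(BJ)/def2-SVP in the gas phase is 19.1 kcal/mol above the minimum at the reactant end of the path, with C4-C2 at 1.66 Å (bond order 0.83). The point at 99% of that stretch is not the path's end: its energy stands 5.3 kcal/mol above the minimum at the product end of the path. The step has a reaction energy of 13.8 kcal/mol in electronic energy between the minima at the two ends of the path at B3LYP-D3(BJ)/def2-SVP in the gas phase.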